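`FC(F)(F)[C:1]#[N+:7][O-:5].CC[C:4]#[C:9]C(=O)OC`

Bonds to make, for later me: C1-C9 and O5-C4, both new, in `FC(F)(F)[C:1]#[N+:7][O-:5].CC[C:4]#[C:9]C(=O)OC>>CC[c:4]1[o:5][n:7][c:1](C(F)(F)F)[c:9]1C(=O)OC`. The step drawn here, read from left to right, is a 1,3-dipolar cycloaddition of a nitrile oxide to an alkyne.

The nitrile oxide is a chain of three reacting atoms, C1, N7 and O5. C1 is triple-bonded to N7, N7 carries the formal plus charge, and O5, singly bonded to N7, carries the formal minus charge. C1 has one other neighbour, the carbon of a trifluoromethyl group, and no hydrogen.

The alkyne is internal, with C4 and C9 as its two triply bonded carbons. C4 carries an ethyl group, attached through its methylene carbon. C9 carries a methyl ester group, attached through the carbonyl carbon.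

The pairing as drawn: the carbon end of the nitrile oxide, C1, bonds to the ester-bearing C9, and its oxygen end, O5, bonds to the ethyl-bearing C4. Nothing breaks outright in the drawing. C1-N7 is a triple bond in the nitrile oxide and a ring bond in the product, and C9-C4 is the triple bond of the alkyne and likewise a ring bond in the product.

The product is an isoxazole, a five-membered ring of C4, O5, N7, C1 and C9, with no formal charge on N7 or O5. In that ring O5 stands between C4 and N7, and C9 stands between C1 and C4.

As its zero a barrier has the separated molecules; the geometries are those optimised in the gas phase, and a solvent model enters by single-point energies on them; barriers are told in electronic energy, at B3LYP-D3(BJ)/def2-SVP. This step's barrier stands at 6.3 kcal/mol in the gas phase and at 8.7 kcal/mol in a conductor-like polarizable continuum model of acetonitrile: the change of medium shifts the barrier by +2.4 kcal/mol. With 285 steps of this class counted, the shift of the barrier has +2.0 kcal/mol as its median and +1.1 kcal/mol to +2.9 kcal/mol as the span of eight in ten; this step is one of the counted; it lies within that span. With a further step of the class in view, the estimate of the barrier in the conductor-like model of acetonitrile is the value in the gas phase plus 2.0 kcal/mol, plus or minus 0.9 kcal/mol, the span's greatest distance from the median; what the margin covers is the shift's spread among the counted steps, not a model's error. On the present step 6.3 kcal/mol plus 2.0 kcal/mol comes out at 8.3 kcal/mol, and the calculation in the conductor-like model of acetonitrile has 8.7 kcal/mol; the two lie 0.4 kcal/mol apart, inside the margin; without the 2.0 kcal/mol of the rule the gap is 2.4 kcal/mol.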